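The question is which bonds change, and between which atoms, in the step `[H]/[N:8]=[C:1](C)\N=[C:4](\C)[CH:5](C)[NH2:2]>>[H]/[N:2]=[CH:5]\C.C[C:1]1([NH2:8])N=[C:4]1C`.

As drawn, the reactant `[H]/[N:8]=[C:1](C)\N=[C:4](\C)[CH:5](C)[NH2:2]` carries a methyl group on each of C1, C4 and C5, three in all. C5 also bears one hydrogen and the amino group of N2, and H2 is one of the two hydrogens on N2. N8, at the other end of the chain, bears one hydrogen and is doubly bonded to C1. The steps of its class are taken from two public data sets and computed anew: those in which the same pattern of bonds between the same elements forms, breaks and changes in order.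

The open chain of heavy atoms runs from N8 through C1, an unlabelled nitrogen, C4 and C5 to N2. The unlabelled nitrogen is singly bonded to C1 and doubly bonded to C4, and both of these bonds stand unchanged in the product. C1 and C4 are joined only through this nitrogen in the reactant.

Two bonds form: C4-C1 and N8-H2. Two bonds break: C5-C4 and N2-H2. C5-N2 rises to a double bond, and C1-N8 drops to a single bond. H2 thus passes from N2 to N8, while C4 exchanges its partner C5 for C1. At the saddle point the reacting atoms N2, H2, N8, C1, C4 and C5 form a ring of six atoms.

One molecule gives two. The imine `[H]/[N:2]=[CH:5]\C` holds C5 and N2, with one hydrogen left on N2 and the methyl group and one hydrogen on C5. The other product, `C[C:4]1=N[C:1]1(C)[NH2:8]`, holds a new three-membered ring of C1, C4 and the unlabelled nitrogen, and C1 now bears a methyl group and the amino group of N8.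

Counted from the minimum at the reactant end of the path: electronic energies, gas phase, geometries from B3LYP-D3(BJ)/def2-SVP throughout.

This step's barrier is 74.3 kcal/mol at B3LYP/def2-SVP and 74.1 kcal/mol at B3LYP-D3(BJ)/def2-SVP: it moves by -0.2 kcal/mol.

Eight of ten of the 42 steps of its class computed alike show a move between -2.1 kcal/mol and +0.1 kcal/mol, with a median of -0.8 kcal/mol: this step lies inside that span.

For a next step of this class computed alike: add the class's median to the barrier at B3LYP/def2-SVP and allow for 1.3 kcal/mol: in eight of ten or more of these steps the sum lay that near the barrier at B3LYP-D3(BJ)/def2-SVP.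

For this step too the sum came within the allowance: 73.5 kcal/mol, 0.6 kcal/mol from its barrier at B3LYP-D3(BJ)/def2-SVP; taken as it is, the barrier at B3LYP/def2-SVP misses that at B3LYP-D3(BJ)/def2-SVP by 0.2 kcal/mol; this step is one of the 42 steps counted.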